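`O=C1CC[N+:7](=[CH2:5])[N-:8]1.CNC(=O)[CH:6]=[CH2:4]`

The forecaster thought of a dipole running from C5 through N7 to N8 on seeing `O=C1CC[N+:7](=[CH2:5])[N-:8]1.CNC(=O)[CH:6]=[CH2:4]>>CNC(=O)[C@@H:6]1[N:8]2C(=O)CC[N:7]2[CH2:5][CH2:4]1`. As drawn, from left to right, this step is a 1,3-dipolar cycloaddition of an azomethine imine to an alkene. Partner A is `[CH2:5]=[N+:7]1CCC(=O)[N-:8]1`, which bears C5, N7 and N8, and partner B is `[CH2:4]=[CH:6]C(=O)NC`, which bears C4 and C6.

I read the drawing before anything else. N7 carries the plus charge and N8 carries the minus charge. Partner A holds a five-membered ring. N8 is bonded to the carbonyl carbon of that ring. In partner B, C4 is the terminal carbon of the alkene and C6 carries the amide group. Two bonds form: C5-C4 and N8-C6. C5-N7 drops to a single bond. C4-C6 drops to a single bond. That is all the drawing tells me, so I go on to the forecaster's reasoning.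

The forecaster reasoned that the dipole would be the nucleophilic partner. It mistook C5 for the more nucleophilic end of that dipole, which in an azomethine imine is the terminal nitrogen, here N8. On that premise, it expected the attack of C5 on the unsubstituted carbon C4 to lead the reaction. The forecaster expected N8-C6 to lag, with its stabilized nitrogen and its amide-bearing carbon. It expected the carbon-carbon distance to be shorter than the nitrogen-carbon distance. The forecaster guessed a length for each of the two. The forecaster reasoned that azomethine imines would react readily with acrylic alkenes, and it judged the amide a somewhat weaker acceptor than an ester. It guessed a barrier from those two thoughts. The forecaster pictured one bond advanced and the other still long. It concluded that the transition state would be central.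

Now I open the calculation and take one question at a time. I begin with the saddle point itself. It has a single imaginary frequency of 414i cm-1. Along the path the bonds change in one stage. I look at the motion in that mode next. C5-C4 makes up 87% of the stretching of the two forming bonds in the imaginary mode, and N8-C6 makes up 13% of the stretching of the two forming bonds in the imaginary mode.

I settle the carbon-carbon bond now. The optimised structure has a C5-C4 distance of 2.04 Å at the transition state. The forecast of 2.15 Å for C5-C4 turned out 0.11 Å too long, which counts as a hit.

I move to the nitrogen-carbon bond. Here the saddle point has an N8-C6 distance of 2.41 Å. The forecast of 2.45 Å for N8-C6 turned out 0.04 Å too long, which counts as a hit.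

I need the other end of the path for scale. The product shows a C5-C4 distance of 1.54 Å at the product end of the path and an N8-C6 distance of 1.46 Å.

How far have the bonds come? The bond orders are of Wiberg's kind, in the IAO basis, at B3LYP-D3(BJ)/def2-SVP. The saddle point carries a C5-C4 bond order of 0.48 at the transition state and an N8-C6 bond order of 0.23. The two drawn double bonds stand at a C5-N7 bond order of 1.32 and a C4-C6 bond order of 1.47. C5-C4 has made 47% of its change in bond order, and N8-C6 has made 23% of its change in bond order. On average the two forming bonds stand at 35% of their change in bond order. The blind forecast that the transition state would be central does not hold: the saddle point is early.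

That leaves the energy, and I take the cost of shape before the barrier. Here the level is ωB97M-V/def2-TZVP//B3LYP-D3(BJ)/def2-SVP in the gas phase, energies are told in electronic energy and a barrier is measured from the separated molecules, save where something else is named. Partner A needs 13.3 kcal/mol of electronic energy to distort partner A into its transition-state shape at B3LYP-D3(BJ)/def2-SVP in the gas phase. Partner B needs 9.0 kcal/mol of electronic energy to distort partner B into its transition-state shape at B3LYP-D3(BJ)/def2-SVP in the gas phase. Against these costs stands an electronic interaction energy of -28.8 kcal/mol between the two distorted partners at the transition state at B3LYP-D3(BJ)/def2-SVP in the gas phase.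

I note the two ends of the step next. Between them lies a reaction energy that comes to -49.5 kcal/mol between the separate, relaxed molecules of the two sides, in electronic energy at ωB97M-V/def2-TZVP//B3LYP-D3(BJ)/def2-SVP in the gas phase.

The barrier comes last. The path has a barrier that comes to 13.8 kcal/mol above the complex of the two partners, in electronic energy at ωB97M-V/def2-TZVP//B3LYP-D3(BJ)/def2-SVP in the gas phase. The other count gives a barrier that comes to 0.3 kcal/mol above the separated molecules, in electronic energy at ωB97M-V/def2-TZVP//B3LYP-D3(BJ)/def2-SVP in the gas phase. The blind forecast of 12.0 kcal/mol for the barrier in electronic energy above the separated molecules at ωB97M-V/def2-TZVP//B3LYP-D3(BJ)/def2-SVP in the gas phase turned out 11.7 kcal/mol too high.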